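Notes to self, starting from the drawing of `COC(=O)[C:1](C)=[N+:8]=[N-:6].CCC[C:9]#[C:3]C>>CCC[C:9]1=[C:3](C)[C@:1](C)(C(=O)OC)[N:8]=[N:6]1`. C1 is the diazo carbon: it carries a methyl group and a methyl ester group, and it is bonded to N8, which is bonded to N6. N8 bears the formal positive charge and N6 the formal negative charge. In the other molecule, `C[C:3]#[C:9]CCC`, C3 and C9 are the two carbons of the triple bond: C3 carries a methyl group and C9 a propyl group. The labels pair C1 with C3 and N6 with C9, so the methyl-bearing alkyne carbon ends up on the ester-bearing carbon.

As drawn, from left to right, this step is a 1,3-dipolar cycloaddition of a diazo compound to an alkyne.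

Two bonds form, C1-C3 and N6-C9. C1-N8 drops to a single bond. C3-C9 is triple in the alkyne and double in `CCC[C:9]1=[C:3](C)[C@:1](C)(C(=O)OC)[N:8]=[N:6]1`, a molecule with a five-membered ring made of C1, C3, C9, N6 and N8. C1 ends up with four different neighbours: a methyl group, the ester group, C3 and N8.

The saddle point and the minima on both sides were optimised at B3LYP-D3(BJ)/def2-SVP; every other level here is a single point on those structures. At the saddle point the reacting atoms form a ring of five atoms, and the non-reacting carbonyl group on C1 is s-trans.

Open questions for these structures: how far does the barrier differ from level to level, how high is it at each level, and what reaction energy does each level give?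

Unless the sentence names something else, read every energy as electronic energy at B3LYP-D3(BJ)/def2-SVP in the gas phase and every barrier as measured from the separated molecules.

Shifts come first. Take the level that keeps the functional and changes the basis set. In the calculation, with B3LYP-D3(BJ)/def2-SVP as the reference, B3LYP-D3(BJ)/def2-TZVP//B3LYP-D3(BJ)/def2-SVP gives a barrier, counted from the separated molecules, that is 3.2 kcal/mol higher, in electronic energy in the gas phase. Now take the level that changes both the functional and the basis set. Here, with B3LYP-D3(BJ)/def2-SVP as the reference, M06-2X/6-311+G(d,p)//B3LYP-D3(BJ)/def2-SVP gives a barrier, counted from the separated molecules, that is 4.1 kcal/mol higher, in electronic energy in the gas phase.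

Next come the barriers themselves, in the same order of levels, with the reference level at the head. Level after level on the same structures (the saddle point and the minima on both sides, from B3LYP-D3(BJ)/def2-SVP), the barrier in electronic energy above the separated molecules in the gas phase reads 15.6 kcal/mol at B3LYP-D3(BJ)/def2-SVP, 18.8 kcal/mol at B3LYP-D3(BJ)/def2-TZVP and 19.7 kcal/mol at M06-2X/6-311+G(d,p).

Now the two ends of the path, from the separated reactants to the ring compound. For this change the calculation has a reaction energy that comes to -46.5 kcal/mol in electronic energy between the separate, relaxed molecules of the two sides at B3LYP-D3(BJ)/def2-SVP in the gas phase. The first single-point level gives a reaction energy that comes to -40.3 kcal/mol in electronic energy between the separate, relaxed molecules of the two sides at B3LYP-D3(BJ)/def2-TZVP//B3LYP-D3(BJ)/def2-SVP in the gas phase. The second single-point level gives a reaction energy that comes to -46.9 kcal/mol in electronic energy between the separate, relaxed molecules of the two sides at M06-2X/6-311+G(d,p)//B3LYP-D3(BJ)/def2-SVP in the gas phase.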